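Student: What actually happens, bond by bond, in this step: `FC[C:3](CF)=[O+:9][O-:6].COCC[OH:1]>>COCC[O:1][C:3](CF)(CF)[O:9][OH:6]`?

Tutor: Let us chase one question: at the transition state, where does H1 stand between O1 and O6? We begin with the drawing. The step drawn here, read from left to right, is an addition of the O-H bond of a single water or alcohol molecule across a carbonyl oxide, computed in the gas phase. Partner A is `[O-:6][O+:9]=[C:3](CF)CF`, which bears C3, O6 and O9, and partner B is `COCC[OH:1]`, which bears O1 and H1. In partner A, C3 carries two fluoromethyl groups and a double bond to O9. O9 has a formal positive charge and is joined to O6, which has a formal negative charge. In partner B, O1 carries H1 and a methoxyethyl chain.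

Now compare the two sides of the arrow. Two bonds form, C3-O1 and O6-H1, and one breaks, O1-H1. C3-O9 drops to a single bond. So H1 passes from O1 to O6, and O1 ends up on C3.

That leaves several things open. Does the path run in one stage or in several? Which partner gives electrons to the other? What does it cost to bend each partner into shape?

Take the path first: the path has a single stage. The optimised structure at its saddle point has lengths of 1.99 Å for C3-O1 and 1.44 Å for O6-H1 and 1.08 Å for O1-H1 at the transition state. So where does H1 stand? O1-H1 at the transition state, 1.08 Å, is shorter than O6-H1, 1.44 Å. For scale, the two ends of the path have O1-H1 measuring 0.99 Å at the reactant end of the path, and then C3-O1 measuring 1.40 Å at the product end of the path and O6-H1 measuring 0.97 Å.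

Lengths are one measure of progress, and bond orders are another. Charges are IAO charges and bond orders are Wiberg bond orders in the IAO basis, at B3LYP-D3(BJ)/def2-SVP. How far has each bond come? C3-O1 has made 35% of its change in bond order at the transition state; O6-H1 has made 25% of its change in bond order; O1-H1 has made 23% of its change in bond order. For the two bonds to H1, at the transition state, O6-H1 and O1-H1 are about equally far along, and along the path O6-H1 and O1-H1 change together. Over the whole set, the three forming and breaking bonds have made 28% of their change in bond order on average at the transition state, and this is an early transition state.

What motion carries the structure across this saddle point? The calculation finds a single imaginary frequency of 409i cm-1. O6-H1 makes up 63% of the stretching of the three forming and breaking bonds in the imaginary mode, C3-O1 makes up 20% of the stretching of the three forming and breaking bonds in the imaginary mode, and O1-H1 makes up 18% of the stretching of the three forming and breaking bonds in the imaginary mode.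

Next, the electrons. Which pair of frontier orbitals stands closer? The gap from the HOMO of partner B to the LUMO of partner A at B3LYP-D3(BJ)/def2-SVP, 4.3 eV, is smaller than the gap from the HOMO of partner A to the LUMO of partner B at B3LYP-D3(BJ)/def2-SVP, 7.9 eV. And the charge itself? Partner B has given up 0.08 e of charge at the transition state, and partner A has taken up 0.08 e of charge at the transition state.

Now we can turn to energies. Here the level is ωB97M-V/def2-TZVP//B3LYP-D3(BJ)/def2-SVP in the gas phase, energies are told in free energy (low modes after Grimme, 1 M) and a barrier is measured from the complex of the two partners, save where something else is named. What does the bending cost? The electronic distortion energy of partner B at B3LYP-D3(BJ)/def2-SVP in the gas phase, 9.5 kcal/mol, is smaller than that of partner A, 16.9 kcal/mol. Once bent, the two partners meet with an electronic interaction energy of -33.1 kcal/mol between the two distorted partners at the transition state at B3LYP-D3(BJ)/def2-SVP in the gas phase.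

How high is the climb, then? The step has a barrier that comes to 6.8 kcal/mol above the complex of the two partners, in free energy (low modes after Grimme, 1 M) at ωB97M-V/def2-TZVP//B3LYP-D3(BJ)/def2-SVP in the gas phase. And where does it end? Its last figure is a reaction energy that comes to -32.9 kcal/mol between the minima at the two ends of the path, in free energy (low modes after Grimme, 1 M) at ωB97M-V/def2-TZVP//B3LYP-D3(BJ)/def2-SVP in the gas phase.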